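Let us begin with the ring of atoms in which the bonds change, and for that you need the reaction in front of you: `COC(=O)[CH2:9][CH2:2][O:3][CH:4]=[O:6]>>COC(=O)[CH:9]=[CH2:2].[O:3]=[CH:4][OH:6]`. The step drawn here, read from left to right, is an ester pyrolysis (syn elimination of an acid from a carboxylic or carbonic ester).

What is on the left? `COC(=O)[CH2:9][CH2:2][O:3][CH:4]=[O:6]` is an open chain. Two methylene carbons, C9 and C2, link a methyl ester group to a formate group. C9 is the carbon attached to the methyl ester group, and C2 is the carbon attached to O3, the single-bonded oxygen of the formate group. C4 is the formate carbon, and O6 is its doubly bonded oxygen.

And what is on the right? You find two molecules: `C=CC(=O)OC`, which is methyl acrylate, and `O=CO`, which is formic acid.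

Now walk round the ring with me. At the saddle point the reacting atoms form a ring of six atoms: H9, C9, C2, O3, C4 and O6. Where does H9 start, and where does it end? It starts on C9 and ends on O6. H9-C9 breaks, and H9-O6 forms. C2-O3 breaks as well, and this is the bond that parts the formate group from the chain. That makes two bonds broken and one new bond formed.

What happens to the three remaining bonds of the ring? C9-C2 rises to a double bond. O3-C4 rises to a double bond. C4-O6 drops to a single bond. You can check each of these by comparing the two sides of the reaction.

What does each reacting atom carry beyond its neighbours in this circuit? C9 bears the methyl ester group, joined through the ester's carbonyl carbon, and one further hydrogen besides H9. C2 bears two hydrogens. C4 bears one hydrogen. O3 and O6 bear no group at all. The methyl ester group stays on C9 from left to right, and its methoxy part stays unchanged. In the acrylate, C9 therefore carries the ester group on the new double bond, and C2 is its methylene end. In formic acid, the former H9 sits on O6.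

Counted from the minimum at the reactant end of the path, the energies are electronic, at B3LYP-D3(BJ)/def2-SVP in the gas phase; how far a bond has come is measured by the share made of its change in Wiberg bond order from end to end of the path. 41.5 kcal/mol up to the saddle point, +12.7 kcal/mol from end to end of the path. At the saddle point H9-O6 measures 1.18 Å (bond order 0.47), H9-C9 measures 1.45 Å (bond order 0.35) and C2-O3 measures 1.81 Å (bond order 0.50). On the mean the three forming and breaking bonds have come 55% of their way at the saddle point; the 54 steps of its class computed alike show a median of 53%, eight of ten between 50% and 55%: this step lies at the upper edge of that span, within a point of its end. Halved at the median of their reaction energies, +9.6 kcal/mol, these steps show a median of 52% at the saddle points of the less uphill half and of 54% in the other half: 2 points apart, the less uphill half the less far along, but step by step the tie is weak (a correlation of +0.35 between reaction energy and progress; under +0.50): in this class the two halves do not part clearly; this step is of the more uphill half. Three classes computed alike, in the order of their median reaction energies, each with that median and with the median of how far the bonds have come at its saddle points: a retro-Diels-Alder loss of dinitrogen from a 3,6-dihydropyridazine to a diene, 274 steps: -31.5 kcal/mol, 38%; a four-electron ring opening of a 2H-oxete, 209 steps: -27.6 kcal/mol, 48%; this step's class, 54 steps: +9.6 kcal/mol, 53%. Within 3 points of the median of this step's class: there lie eight of ten or more of its steps, and so much a next step of the class has to allow for.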